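Which bonds change in each of the two reactions drawn here, and how do the two compare once each is computed from start to end?

The first reaction starts from `C[O:2][CH2:3][CH2:6]C=O`. The second reaction starts from `[H]/N=[CH:12]/[CH:5](C)[CH:10](O)[OH:1]`.

The starting molecule of the first reaction is a short open chain, an aldehyde with a methoxy group two atoms along from the aldehyde carbon. At one end a methyl group sits on O2, an ether oxygen. O2 is joined to C3, a methylene carbon, and C3 is joined to C6, another methylene carbon. C6 carries the aldehyde group at the other end of the chain. H3 is one of the two hydrogens on C3. No ring is drawn, and no atom carries a formal charge.

The starting molecule of the second reaction is an open chain with a branch. C10 bears one hydrogen and two hydroxyl groups, and the oxygen of one of these groups is O1. C10 is joined to C5, which bears a methyl group and one hydrogen. C5 is joined to C12, the carbon of an imine group: C12 carries one hydrogen and a double bond to a nitrogen that carries a hydrogen of its own. Here too the drawing holds no ring and no formal charge.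

The first reaction ends in `C[O+:2]=[CH-:3]` and `O=C[CH3:6]`. H3 moves from C3 to C6: C3-H3 breaks and C6-H3 forms. C3-C6 breaks in the same step, and the chain is cut at that point. O2-C3 rises to a double bond, and the drawing of that fragment carries a plus charge on O2 and a minus charge on C3. C3 keeps its other hydrogen, and O2 keeps its methyl group. C6 stays bonded to the aldehyde carbon and now bears three hydrogens. The aldehyde group itself stays as drawn. What is there at the end that was absent at the start is a methyl group on the aldehyde carbon and a carbon-oxygen double bond between O2 and C3. C3, C6 and H3 form a ring of three atoms at the transition state, and O2-C3 lies outside it.

The second reaction ends in `C/[CH:5]=[CH:10]/O` and `[H]/N=[CH:12]/[OH:1]`. O1 moves from C10 to C12, with its hydrogen still on it: C10-O1 breaks and C12-O1 forms. C5-C12 breaks in the same step, and C10-C5 rises to a double bond. C5 keeps its methyl group and its hydrogen, C10 keeps its hydrogen and its other hydroxyl group, and C12 keeps its hydrogen and its double bond to nitrogen. What is new at the end is a carbon-carbon double bond carrying a hydroxyl group, and a hydroxyl group on the imine carbon. C5, C10, C12 and O1 form a ring of four atoms at the transition state.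

Both reactions cut a carbon-carbon bond of the chain. In both, something moves onto one end of the cut bond, and the other end finishes in a new double bond. The moving part is a single hydrogen atom in the first reaction and a hydroxyl group in the second. The hydrogen travels between neighbouring carbons, while the hydroxyl group travels between two carbons with a third between them. The new double bond joins carbon to oxygen in the first reaction and carbon to carbon in the second. Nitrogen appears in the second reaction alone, and formal charges appear in a product of the first reaction alone. In the starting molecule of the first reaction every hydrogen sits on carbon; in that of the second, hydrogens sit on carbon, on both hydroxyl oxygens and on the imine nitrogen.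

On the changing bonds, one or more of the bonds that form or break in the first reaction end at a hydrogen atom, in the second reaction none does; both start from one molecule and end as more than one; the two are paired because their electronic barriers lie within 5.0 kcal/mol, their heavy atoms within three, they share no molecule and are not of one class.

The level is ωB97M-V/def2-TZVP on geometries from B3LYP-D3(BJ)/def2-SVP in the gas phase throughout; each barrier is counted from the minimum at the reactant end of the path. Temperature 298.15 K; zero-point and thermal terms from a frequency calculation at B3LYP-D3(BJ)/def2-SVP.

The first reaction's barrier in kcal/mol: electronic energy 81.1; with zero-point energy 75.7; enthalpy 76.2; free energy (harmonic, 1 atm) 74.8; free energy (low modes after Grimme, 1 M) 75.1. From electronic energy to free energy, the second reaction's barrier in kcal/mol reads 76.8 (electronic energy), 73.8 (zero-point energy added), 73.8 (enthalpy), 73.8 (free energy, harmonic, 1 atm), 73.8 (free energy, low modes after Grimme, 1 M).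

Moving the standard state from 1 atm to 1 M leaves both free-energy barriers as they are: in each reaction one species goes in and one saddle point comes out. The low modes' treatment after Grimme moves the first reaction's barrier by about +0.3 and the second's by about +0.1 kcal/mol in the last step, apart from the standard state.

In electronic energy the first reaction's barrier is the higher by 4.3 kcal/mol, in free energy (low modes after Grimme, 1 M) by 1.3 kcal/mol: the gap has shrunk by 3.0 kcal/mol. Zero-point energy gives -2.4, the step to enthalpy +0.5, the step to free energy -1.4 and the last step +0.3 kcal/mol to the first reaction's barrier less the second's; a plus raises the first reaction's barrier against the second's. Of the four steps zero-point energy moves the gap most; that step leads in 81 of every 100 pairs of this kind (a hydrogen at the changing bonds in one reaction alone; both from one molecule to more than one) chosen as this one is, computed alike, in which one step leads at all. With zero-point energy the first reaction's barrier changes by -5.4 and the second reaction's by -3.0 kcal/mol: the lower step is the first reaction's.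

C3-H3 sits on the methylene carbon that carries O2, one atom along the chain from C6.

Counted off the drawings, the first reaction has eight bonds to hydrogen at its start and the second nine. The first reaction has eight modes above 2,500 cm-1 in the reactant and seven at the saddle point; the second has nine and nine; in both the first count equals the number of bonds to hydrogen atoms; C3-H3, the one bond to hydrogen that breaks in the first reaction, stands beside one such mode that is missing at its saddle point; the second reaction has no bond to hydrogen that breaks and keeps every such mode. Of the two zero-point steps the modes above 2,500 cm-1 give -3.9 in the first reaction and +0.1 kcal/mol in the second, the lower in the first reaction; all other modes together give -1.5 in the first and -3.1 kcal/mol in the second. In this pair, as in 82 of 100 of its kind, the lower zero-point step is that of the reaction with a hydrogen among the atoms whose bonds form or break; here every pair of the kind is counted, whichever step leads, and only the two zero-point steps are compared. The modes above 2,500 cm-1 are the stretches of the bonds to hydrogen; in the first reaction the hydrogen whose bond breaks has no such stretch at the saddle point, and that stretch's zero-point energy comes off the barrier; of the gap of 4.0 kcal/mol that the modes above 2,500 cm-1 put between the two zero-point steps, all other modes together close 1.6 kcal/mol again.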